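Take the reaction as drawn: `[CH2:6]=[N+:5]=[N-:8].CN(C)[C:1]#[N:3]>>CN(C)[C:1]1=[N:3][N:8]=[N:5][CH2:6]1`. Now read off what sits on and next to the reacting atoms. As drawn, from left to right, this step is a 1,3-dipolar cycloaddition of a diazo compound to a nitrile.

What does the diazo compound bring? It is a chain of three atoms: C6, N5 and N8. C6 is a methylene end: it carries two hydrogens and is joined to N5 by a double bond. N5 is the middle atom, with a formal positive charge, and it carries nothing beyond its two neighbours in the chain. N8 is the far end, with a formal negative charge, and its one neighbour is N5.

And the nitrile? Its reacting pair is C1 and N3, joined by a triple bond. C1 carries a dimethylamino group, whose nitrogen, with its two methyl groups, stands right next to the reacting carbon. N3 carries no group at all.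

Which bonds change? Two bonds form: C6-C1 joins the methylene carbon to the nitrile carbon, and N8-N3 joins the far end of the chain to the nitrile nitrogen. C6-N5 drops to a single bond. C1-N3 drops to a double bond. N5-N8 is drawn as a double bond on both sides of the arrow.

What is new in the product? Those two new bonds close a ring of five atoms, and the formal charges on N5 and N8 are gone. C6 is now a ring methylene, and C1 bears the dimethylamino group beside its double bond to N3.

Both barriers count from the separated molecules, at B3LYP-D3(BJ)/def2-SVP in the gas phase, with geometries and harmonic frequencies of that level; in this class two molecules meet at the saddle point. Vibrations keep half a quantum each even at absolute zero: the zero-point energy; its change on the way to the saddle point goes into the barrier. 18.4 kcal/mol in electronic energy, 20.3 kcal/mol with zero-point energy: a correction of +1.9 kcal/mol. Over 47 counted reactions of the class: a median of +1.4 kcal/mol, +0.9 kcal/mol to +1.8 kcal/mol for four in five. Among these reactions a correction of +1.4 kcal/mol brought the electronic barrier to the one with zero-point energy, within a margin of 0.5 kcal/mol, in at least four cases in five. This reaction's own sum, 19.8 kcal/mol, misses the computed 20.3 kcal/mol by 0.5 kcal/mol: inside the margin.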